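The forecaster thought at once that nothing in these two molecules was set up to react. The reactants are `CNC(C)(C)[NH:2][CH:3]=O` and `C[CH3:4]`; the products are `C[CH2:4][CH:3]=O` and `CNC(C)(C)[NH2:2]`. Read off the drawings, the job is plain. C4-C3 forms and N2-H4 forms. H4-C4 breaks and N2-C3 breaks. The four reacting atoms C3, N2, H4 and C4 make a ring of four atoms at the transition state.

The forecaster reasoned that C4 has no neighbouring heteroatom or pi system that could steady whatever character builds up on it when its hydrogen goes. The forecaster argued that the nitrogen feeds electron density into the carbonyl group, so that stretching the amide bond should cost this extra stabilisation on top of the bond itself. It reasoned that N2 would have to change from a flat to a pyramidal nitrogen as well. The forecaster judged that the hydrogen would have to bridge two heavy atoms in an awkward four-membered arrangement, and it concluded that the barrier should be very high. On the look of the transition state, the forecaster reasoned that four bonds changing jointly should put it in the middle between the two sides. The forecaster pictured the new carbon-carbon contact as stretched beyond a finished bond. It expected the amide carbon-nitrogen bond to be clearly lengthened too.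

The RGD1 data set gives the saddle point and the energies: electronic energies at B3LYP-D3/TZVP in the gas phase, each side as the set optimised it, each molecule on its own. Ours, on the set's geometries, are the bond orders (Wiberg, IAO basis) and the IAO charges, at B3LYP-D3(BJ)/def2-SVP. The set assigned the saddle point to this reaction with a trained classifier, and it reports no path followed from it at a DFT level.

A bench chemist looks at the geometry of the four-atom ring before anything else, beginning with the new carbon-carbon contact. The optimised saddle point has C4-C3 measuring 2.16 Å at the transition state. On that distance: the forecast of 2.10 Å for C4-C3 was 0.06 Å too short, which counts as a hit. The amide bond comes next, and the same structure shows N2-C3 measuring 1.58 Å. The forecast of 1.85 Å for N2-C3 was 0.27 Å too long. The hydrogen sits between its two partners, with N2-H4 measuring 1.22 Å and H4-C4 measuring 1.53 Å.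

Lengths alone say little about how much bonding is there, and the bond orders fill that in. For the two forming bonds, the bond order of N2-H4 at the transition state, 0.49, is larger than that of C4-C3, 0.38. For the two breaking bonds, the bond order of H4-C4 at the transition state, 0.28, is smaller than that of N2-C3, 0.78. Each bond can also be read as a share of its own change between the reactant and product pictures. On the hydrogen's side of the ring: H4-C4 stands at 71% of its change in bond order at the transition state, and N2-H4 stands at 53% of its change in bond order. On the carbonyl carbon's side: C4-C3 stands at 38% of its change in bond order, and N2-C3 stands at 38% of its change in bond order. At the transition state, H4-C4 is further along than C4-C3. Likewise, at the transition state, N2-C3 is less advanced than H4-C4. For the four bonds as a set the analysis returns a synchronicity of 0.84 at the transition state. Averaging gives the position of the saddle point: on average the four forming and breaking bonds stand at 50% of their change in bond order at the transition state. As to where that places it, the blind forecast that the transition state would be central holds: the transition state is central.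

The energies remain. Between the two sides the calculation finds a reaction energy of 18.7 kcal/mol. Taken in the other direction, the step has a reverse barrier of 65.9 kcal/mol above the separate products. In the forward direction the computed result is an 84.6 kcal/mol barrier above the separate reactants. Against that figure, the blind forecast of 88.0 kcal/mol for the barrier was 3.4 kcal/mol too high.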